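`C[N+:2](C)([CH2:1][C:4](C(F)F)=[CH2:8])[O-:7]`

In the reactant, N2 carries a positive formal charge and bears two methyl groups, O7 with its negative formal charge, and the methylene carbon C1, while C1 is bonded to C4, which bears a difluoromethyl group and is double-bonded to the methylene carbon C8, as drawn in `C[N+:2](C)([CH2:1][C:4](C(F)F)=[CH2:8])[O-:7]>>C[N:2](C)[O:7][CH2:8][C:4](C(F)F)=[CH2:1]`. The step drawn here, read from left to right, is a [2,3]-Meisenheimer rearrangement of an allylic amine oxide. The two fluorine atoms stand on the carbon attached to C4, two bonds from C1 and two bonds from C8. On going to the product, C1-N2 breaks and the new bond C8-O7 forms. In the same step, C4-C1 rises to a double bond and C8-C4 drops to a single bond. In the product, O7 links N2 to C8, and both N2 and O7 are formally neutral. C1 ends as the methylene end of the double bond at C4, and C8 as a methylene group between O7 and C4. Every barrier here is an electronic energy at B3LYP-D3(BJ)/def2-SVP; every structure stays as optimised in the gas phase; a solvent model changes the energy alone; each barrier stands above the reactant at its lowest located minimum. For this step a barrier of 17.0 kcal/mol in a conductor-like polarizable continuum model of acetonitrile stands beside one of 15.8 kcal/mol in the SMD (solvation model based on density) continuum model of acetonitrile, and the shift is -1.2 kcal/mol. With 89 steps of this class counted, the same change of model shifts the barrier by -1.0 kcal/mol in the median, and by -1.5 kcal/mol to -0.8 kcal/mol in eight of ten; this step belongs to those counted and lies within that span. As for a further step of this class, the barrier in the conductor-like model of acetonitrile less 1.0 kcal/mol serves as the estimate of the one in the SMD model of acetonitrile, in most cases within 0.5 kcal/mol, the span's greatest distance from the median; the margin is on the shift alone, not on how true either model is. With this step's own numbers the rule reads 17.0 kcal/mol less 1.0 kcal/mol, or 16.0 kcal/mol; the barrier computed in the SMD model of acetonitrile is 15.8 kcal/mol, so that 0.2 kcal/mol lies between the two, inside the margin; with nothing taken off the gap would be 1.2 kcal/mol.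

How often such an estimate holds was counted on some computed cases of the class; for further cases it may hold less often.

On the same geometries the more reliable ωB97M-V/def2-TZVP puts this step's gas-phase barrier 9.9 kcal/mol higher than B3LYP-D3(BJ)/def2-SVP does.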